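In this case the forecaster could see the two reacting structures, the bonds that change, the level of theory, the medium and the question put to it. What it lacked was every number of the calculation, energies and distances alike. The step as drawn runs `[CH3:4][OH:1].C[C@@H](C(F)F)[CH:6]=[O:5]>>[CH2:4]=[O:1].C[C@@H](C(F)F)[CH2:6][OH:5]`.

As drawn, from left to right, this step is an uncatalysed transfer of two hydrogens from an alcohol to a carbonyl group. Partner A is `[CH3:4][OH:1]`, which bears O1, H1, C4 and H4, and partner B is `C[C@H]([CH:6]=[O:5])C(F)F`, which bears O5 and C6.

The drawing can be read directly. In partner A, H4 is bonded to C4 and H1 to O1. In partner B, C6 and O5 make up the aldehyde group, and C6 is joined to a carbon carrying a methyl group and a difluoromethyl group. Two bonds break, H4-C4 and O1-H1, and two form, H4-C6 and H1-O5; C4-O1 rises to a double bond and C6-O5 drops to a single bond.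

The forecaster reasoned that H4 would have to leave a weakly activated carbon, with no metal or acid present to polarize the carbonyl group. The forecaster judged that the difluoromethyl group would make C6 somewhat more electrophilic. From these points the forecaster inferred a value for the barrier. The forecaster expected the step to be mildly uphill, since it judged formaldehyde the less stabilized carbonyl. That slope should push the transition state somewhat past the midpoint, yet the forecaster assumed that cyclic double transfers would stay close to symmetric. It concluded that the transition state would be central. H4 was expected to stand about midway between C4 and C6 and slightly nearer C6, and a length for H4-C6 was guessed on that footing. The forecaster reasoned that H1 would lag H4, so O1-H1 should be stretched but not broken.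

Now the calculation. Energies are given in electronic energy at ωB97M-V/def2-TZVP//B3LYP-D3(BJ)/def2-SVP in the gas phase and a barrier is counted from the complex of the two partners, unless something else is named. For the step as drawn, the climb comes out as a 36.1 kcal/mol barrier in electronic energy above the complex of the two partners at ωB97M-V/def2-TZVP//B3LYP-D3(BJ)/def2-SVP in the gas phase. The blind forecast of 36.0 kcal/mol for the barrier in electronic energy above the complex of the two partners at ωB97M-V/def2-TZVP//B3LYP-D3(BJ)/def2-SVP in the gas phase was 0.1 kcal/mol too low, which counts as a hit.

Turning to the geometry of the saddle point, the calculation has H4-C6 measuring 1.34 Å at the transition state. The forecast of 1.38 Å for H4-C6 was 0.04 Å too long, which counts as a hit. The C4 side of H4 shows H4-C4 measuring 1.11 Å at the reactant end of the path and H4-C4 measuring 1.34 Å at the transition state. Around H1, the optimised structures give O1-H1 measuring 0.97 Å at the reactant end of the path and O1-H1 measuring 1.19 Å at the transition state. The forecast of 1.15 Å for O1-H1 was 0.04 Å too short, which counts as a hit. The O5 side of H1 has H1-O5 measuring 1.19 Å and H1-O5 measuring 0.97 Å at the product end of the path.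

The remaining question is how far each bond has come on the way from one end of the path to the other. The bond orders are of Wiberg's kind, in the IAO basis and the charges are IAO charges, at B3LYP-D3(BJ)/def2-SVP. The bond order of H4-C6 at the transition state, 0.46, and that of H1-O5, 0.44, are about the same, and the bond order of H4-C4 at the transition state, 0.47, and that of O1-H1, 0.44, are about the same. The two carbon-oxygen bonds stand at a C4-O1 bond order of 1.34 at the transition state and a C6-O5 bond order of 1.32. The path has a single stage. The four forming and breaking bonds have made 50% of their change in bond order on average at the transition state, and the computed structure has a synchronicity of 0.99 at the transition state. The blind forecast that the transition state would be central holds: the saddle point is central.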